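What could the forecaster see? It had the drawn structures, the bonds that change, the level and the medium. It had no number of the calculation. I start from the same place, so I write the step down first: `COC(=O)c1cccc(-[n:5]2[n:4][n:3][c:9](C)[n:7]2)c1>>COC(=O)c1cccc([N-:5][N+:7]#[C:9]C)c1.[N:4]#[N:3]`.

The step drawn here, read from left to right, is a loss of dinitrogen from a 2,5-disubstituted tetrazole to a nitrile imine.

I read the ring atom by atom. It has five members: N5, N4, N3, C9 and N7. That makes four nitrogens and one carbon. N5 carries the aryl ring, and the ester group stands meta to N5 on that ring. C9 carries the methyl group. Now the bonds. C9-N3 breaks and N5-N4 breaks in the same step. Both are ring bonds. N4 and N3 are bonded to each other, and they leave as the dinitrogen molecule. N7 is bonded to both N5 and C9, and neither of those bonds breaks. So N5, N7 and C9 stay behind as a chain with N7 in the middle. No new bond forms between atoms that were apart. That settles the drawing.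

Now the reasoning made from that drawing. From the structures one would expect a pure fragmentation of the ring. The forecaster reasoned that the ring would have to pay for its lost stabilization before the dinitrogen triple bond and the new dipole were formed. The forecaster inferred that strong heating would be needed. The forecaster concluded with one figure for the barrier. Then the two breaking bonds. The forecaster judged C9-N3 to be the weaker ring bond relative to what it would become. It expected C9-N3 to be the more stretched of the two at the saddle point. N5-N4 should stretch less. Both bonds should be past the middle of their change, and the dinitrogen unit should be nearly formed. The forecaster concluded that the transition state would be late.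

I turn to the calculation and take one thing at a time. I begin with the carbon-nitrogen bond. The optimised structures have C9-N3 measuring 1.36 Å at the reactant end of the path and then C9-N3 measuring 1.77 Å at the transition state. The forecast of 2.05 Å for C9-N3 was 0.28 Å too long.

The nitrogen-nitrogen bond is my next stop. Here I find N5-N4 measuring 1.33 Å at the reactant end of the path and then N5-N4 measuring 2.19 Å at the transition state. The forecast of 1.85 Å for N5-N4 was 0.34 Å too short.

Lengths alone do not tell me how far each bond has come. I need bond orders and charges for that. The charges are IAO charges and the bond orders are of Wiberg's kind, in the IAO basis, at B3LYP-D3(BJ)/def2-SVP. At the saddle point I read C9-N3 with a bond order of 0.54 at the transition state and N5-N4 with a bond order of 0.31. The bond order of N5-N4 at the transition state, 0.31, is smaller than that of C9-N3, 0.54. Inside the two departing fragments I read C9-N7 with a bond order of 1.91 at the transition state and N4-N3 with a bond order of 2.51.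

What about the charges? I pair each atom with itself. On the aryl-bearing nitrogen I have a charge of 0.15 e on N5 at the reactant end of the path and then a charge of -0.18 e on N5 at the transition state. On the nitrogen leaving C9 I have a charge of -0.21 e on N3 at the reactant end of the path and then a charge of -0.05 e on N3 at the transition state.

Now I measure the progress. C9-N3 has covered 59% of the way to its product bond order, and N5-N4 has covered 75% of the way to its product bond order. The two breaking bonds have made 67% of their change in bond order on average. Along the path N5-N4 changes before C9-N3. Along the path the bonds change in one stage. The blind forecast that the transition state would be late holds: the saddle point is late.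

That leaves the energy, and I need its terms fixed before I read it. Unless something else is named, an energy here is a free energy (low modes after Grimme, 1 M) at ωB97X-D/def2-SVP on geometries from B3LYP-D3(BJ)/def2-SVP in the gas phase, and a barrier is counted from the minimum at the reactant end of the path. The two ends of the step come with a 16.8 kcal/mol reaction energy in free energy (low modes after Grimme, 1 M) between the minima at the two ends of the path at ωB97X-D/def2-SVP//B3LYP-D3(BJ)/def2-SVP in the gas phase. The climb to the saddle point comes out as a barrier of 44.8 kcal/mol in free energy (low modes after Grimme, 1 M) above the minimum at the reactant end of the path at ωB97X-D/def2-SVP//B3LYP-D3(BJ)/def2-SVP in the gas phase. The blind forecast of 38.0 kcal/mol for the barrier in free energy (low modes after Grimme, 1 M) above the minimum at the reactant end of the path at ωB97X-D/def2-SVP//B3LYP-D3(BJ)/def2-SVP in the gas phase was 6.8 kcal/mol too low. On the same geometries the more reliable ωB97M-V/def2-TZVP puts this step's barrier 3.1 kcal/mol lower than ωB97X-D/def2-SVP does. For steps of this kind ωB97M-V/def2-TZVP puts the reaction energy about 6 kcal/mol lower than ωB97X-D/def2-SVP does, which would make it about +11 kcal/mol in free energy for this step.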